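Look first at the groups on the reacting atoms in `C/[N:4]=[N+:2](\C)[N-:8]C(=O)C(F)(F)F.C[C:9]#[C:5]CC#N>>C[N:4]1[N:2](C)[N:8](C(=O)C(F)(F)F)[C:9](C)=[C:5]1CC#N`. N4 and N2 each carry a methyl group, and N8 bears the trifluoroacetyl group. On the alkyne, C9 carries a methyl group and C5 a cyanomethyl group. Which bonds must form? Two: N4-C5 and N8-C9. The ring drawn in the product has five atoms: N4, N2, N8, C9 and C5.

The step drawn here, read from left to right, is a 1,3-dipolar cycloaddition of an azimine to an alkyne.

What would you expect from these structures alone? The forecaster reasoned that a dipole made of three nitrogens should be intrinsically reactive. It thought the small termini would distort easily. The forecaster argued that the trifluoroacetyl group would draw electron density out of N8. It reasoned that this pull would weaken the dipole as a donor. The forecaster assumed that the substituents on both alkyne carbons would hinder the approach somewhat. It expected the cyanomethyl group to act only as a mild inductive acceptor. The forecaster reasoned that two new sigma bonds would replace the pi bonds given up by the two partners. It thought the weak nitrogen-nitrogen bonds of the product would hold back the energy released.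

So how high is the climb? Barriers are counted from the separated molecules; unless something else is named they are given in electronic energy, in the gas phase, at ωB97M-V/def2-TZVP//B3LYP-D3(BJ)/def2-SVP. The saddle point stands at an 11.5 kcal/mol barrier in electronic energy above the separated molecules at ωB97M-V/def2-TZVP//B3LYP-D3(BJ)/def2-SVP in the gas phase. The blind forecast of 19.0 kcal/mol for the barrier in electronic energy above the separated molecules at ωB97M-V/def2-TZVP//B3LYP-D3(BJ)/def2-SVP in the gas phase was 7.5 kcal/mol too high.

Now walk from one kind of energy to the next. Include the zero-point energy and you reach a 12.9 kcal/mol barrier in electronic energy with zero-point energy above the separated molecules at ωB97M-V/def2-TZVP//B3LYP-D3(BJ)/def2-SVP in the gas phase. The enthalpy of activation is the enthalpy of the saddle point minus that of the starting molecules, with zero-point and thermal terms taken in. The calculation places it as a 12.1 kcal/mol barrier in enthalpy above the separated molecules at ωB97M-V/def2-TZVP//B3LYP-D3(BJ)/def2-SVP in the gas phase. What about free energy? You get a 28.0 kcal/mol barrier in free energy (harmonic, 1 atm) above the separated molecules at ωB97M-V/def2-TZVP//B3LYP-D3(BJ)/def2-SVP in the gas phase. Treat the low modes differently and you have a 27.9 kcal/mol barrier in free energy (low modes after Grimme, 1 atm) above the separated molecules at ωB97M-V/def2-TZVP//B3LYP-D3(BJ)/def2-SVP in the gas phase. Change the standard state and you find a 26.1 kcal/mol barrier in free energy (harmonic, 1 M) above the separated molecules at ωB97M-V/def2-TZVP//B3LYP-D3(BJ)/def2-SVP in the gas phase. Make both changes and the figure is a 26.0 kcal/mol barrier in free energy (low modes after Grimme, 1 M) above the separated molecules at ωB97M-V/def2-TZVP//B3LYP-D3(BJ)/def2-SVP in the gas phase.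

What do other levels give on the same geometries? The barrier in electronic energy above the separated molecules in the gas phase, always with the saddle point and the minima on both sides as optimised at B3LYP-D3(BJ)/def2-SVP, comes to 4.6 kcal/mol at B3LYP-D3(BJ)/def2-SVP, 15.4 kcal/mol at B3LYP/6-31G(d), 11.2 kcal/mol at B3LYP-D3(BJ)/def2-TZVP, 11.5 kcal/mol at ωB97X-D/6-311+G(d,p) and 11.5 kcal/mol at ωB97M-V/def2-TZVP. And how far does each move from the level of the geometries? Going from B3LYP-D3(BJ)/def2-SVP to B3LYP/6-31G(d)//B3LYP-D3(BJ)/def2-SVP, in electronic energy in the gas phase, raises the barrier, counted from the separated molecules, by 10.8 kcal/mol. Next, going from B3LYP-D3(BJ)/def2-SVP to B3LYP-D3(BJ)/def2-TZVP//B3LYP-D3(BJ)/def2-SVP, in electronic energy in the gas phase, raises the barrier, counted from the separated molecules, by 6.6 kcal/mol. Finally, going from B3LYP-D3(BJ)/def2-SVP to ωB97X-D/6-311+G(d,p)//B3LYP-D3(BJ)/def2-SVP, in electronic energy in the gas phase, raises the barrier, counted from the separated molecules, by 6.9 kcal/mol.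

Where does the step lead? The path has a reaction energy in electronic energy between the minima at the two ends of the path at B3LYP-D3(BJ)/def2-SVP in the gas phase that comes to -46.7 kcal/mol. It also has a reaction energy in electronic energy between the minima at the two ends of the path at ωB97M-V/def2-TZVP//B3LYP-D3(BJ)/def2-SVP in the gas phase that comes to -47.5 kcal/mol. The two sides show a reaction energy in electronic energy between the separate, relaxed molecules of the two sides at ωB97M-V/def2-TZVP//B3LYP-D3(BJ)/def2-SVP in the gas phase that comes to -62.8 kcal/mol. The blind forecast of -42.0 kcal/mol for the reaction energy in electronic energy between the separate, relaxed molecules of the two sides at ωB97M-V/def2-TZVP//B3LYP-D3(BJ)/def2-SVP in the gas phase was 20.8 kcal/mol too high.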